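Take the drawing as it stands, `C[C@@H:9]1[CH:7]=[C:4](c2ccoc2)[CH2:3][C:5]1=[O:8]>>C/[CH:9]=[CH:7]\[C:4](c1ccoc1)=[CH2:3].[C-:5]#[O+:8]`, and look at what hangs on the reacting atoms. C9 carries a methyl group and one hydrogen, and it is a stereocentre. C7 carries one hydrogen. C4 carries a furan ring, attached through a ring carbon that has no bond to the furan oxygen. C3 is a plain methylene with two hydrogens. C5 is the ketone carbon: O8 is its carbonyl oxygen, and its two other neighbours are C9 and C3. The starting ketone, `C[C@@H:9]1[CH:7]=[C:4](c2ccoc2)[CH2:3][C:5]1=[O:8]`, has a ring of five carbons: C9, C7, C4, C3 and C5. That ring holds one carbon-carbon double bond, between C7 and C4. The furan ring therefore stands on an alkene carbon, and the methyl group stands on a carbon next to the carbonyl.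

As drawn, from left to right, this step is a cheletropic loss of carbon monoxide from a cyclic ketone to a diene.

Two bonds break, and both are at the ketone carbon: C9-C5 breaks and C3-C5 breaks. That takes C5 and O8 out of the ring as one small molecule, carbon monoxide, `[C-:5]#[O+:8]`, drawn with a formal minus charge on C5 and a formal plus charge on O8. C5-O8 rises to a triple bond. No new bond joins atoms that were apart in the ketone.

What stays behind is an open chain of four carbons, C9, C7, C4 and C3, drawn as the diene `C/[CH:9]=[CH:7]\[C:4](c1ccoc1)=[CH2:3]`. The bonds along that chain are rewritten. C9-C7 rises to a double bond. C4-C3 rises to a double bond. C7-C4 drops to a single bond. C3 is now a methylene end of the diene, with two hydrogens. C9 is the other end, with the methyl group and one hydrogen, and it is a stereocentre no longer. The furan ring stands on C4, an inner carbon of the diene, and C7, the other inner carbon, keeps its hydrogen. The two carbons that part from C5 thus carry different groups as drawn. The bonds of the furan ring and of the methyl group are untouched. The carbon count closes: ten in the ketone, nine in the diene, one in carbon monoxide.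

Counted from the minimum at the reactant end of the path, the energies are electronic, at B3LYP-D3(BJ)/def2-SVP in the gas phase; how far a bond has come is measured by the share made of its change in Wiberg bond order from end to end of the path. 57.9 kcal/mol up to the saddle point, +32.3 kcal/mol from end to end of the path. The saddle point has C9-C5 at 2.15 Å (bond order 0.37) and C3-C5 at 2.16 Å (bond order 0.39). 61%: so far, on the mean, the two breaking bonds have come at the saddle point; over 333 steps of the class, computed alike, the median is 58%, and the middle eight tenths run from 56% to 60%: this step lies at the upper edge of that span, within a point of its end. These steps split at their median reaction energy, +28.4 kcal/mol: the less uphill half has its saddle points at a median of 57%, the other half at 58%: within a point of each other: in this class the two halves do not part; this step is of the more uphill half. Its class beside two others computed alike, in the order of their median reaction energies; each gives that median and the median of how far the bonds have come at the saddle points: 165 steps of the kind a Curtius rearrangement: -47.7 kcal/mol, 35%; 174 steps of the kind a 6 pi electrocyclic ring closure: -22.7 kcal/mol, 40%; this step's own class, 333 steps: +28.4 kcal/mol, 58%. Within 2 points of the median of this step's class: there lie eight of ten or more of its steps, and so much a next step of the class has to allow for. With the geometries unchanged, a better level, ωB97M-V/def2-TZVP, gives this step a reaction energy of +27.7 kcal/mol. At ωB97M-V/def2-TZVP the median reaction energy for this step's class would be about +24 kcal/mol in place of +28.4 kcal/mol. At ωB97M-V/def2-TZVP the median reaction energy for the Curtius rearrangement would be about -56 kcal/mol in place of -47.7 kcal/mol.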